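Take the drawing, `C[N+:7](C)([C@@H:8](C1CCC1)[CH:3]=[CH2:4])[O-:1]>>C[N:7](C)[O:1][CH2:4]/[CH:3]=[CH:8]\C1CCC1`, and read off what sits at the reacting atoms: N7 carries two methyl groups and O1, C8 carries a hydrogen and a cyclobutyl group, and C3 joins C8 to the methylene end C4. As drawn, from left to right, this step is a [2,3]-Meisenheimer rearrangement of an allylic amine oxide. What do you have on the left? You have a neutral molecule with two formal charges, plus on N7 and minus on O1, and C8, bonded directly to N7, is a stereocentre. The atoms O1, N7, C8, C3 and C4 make one unbroken chain there. And on the right? You have an uncharged molecule, with the dimethylamino group on O1 and O1 on the methylene carbon C4. Which bond is new? C4-O1 forms, and it joins the two ends of that chain. Which bond is gone? C8-N7 breaks, and C8 has no nitrogen on the product side. What happens in the carbon chain? C4-C3 drops to a single bond, and C3-C8 rises to a double bond. C8 is no stereocentre on the right: it is a carbon of that double bond, which is drawn Z, with C4 and the cyclobutyl group on the same side. The geometries come from B3LYP-D3(BJ)/def2-SVP and stay the same at both levels; the energies are electronic, in the gas phase; by reaction energy is meant the difference between the reactant and the product, each at its lowest located minimum. This step's reaction energy is -16.2 kcal/mol at B3LYP-D3(BJ)/def2-SVP and -11.9 kcal/mol at ωB97M-V/def2-TZVP: a shift of +4.3 kcal/mol. For this class (91 counted steps), the same change of level shifts the reaction energy by +3.3 kcal/mol in the median, by +1.3 kcal/mol to +4.1 kcal/mol in eight of ten; this step, one of those counted, lies over that span. For a further step of this class, add 3.3 kcal/mol to its reaction energy at B3LYP-D3(BJ)/def2-SVP to estimate the one at ωB97M-V/def2-TZVP, allowing 2.0 kcal/mol (how far that span reaches from its median); what the margin covers is the shift's spread among the counted steps, not the error of either level; 2.0 kcal/mol of margin on a median of 3.3 kcal/mol is more than half: what carries to a further step is the direction of the shift more than its size. Applied to this step, the rule turns -16.2 kcal/mol into -12.9 kcal/mol (plus 3.3 kcal/mol), where ωB97M-V/def2-TZVP gives -11.9 kcal/mol, 1.0 kcal/mol away, inside the margin; if the 3.3 kcal/mol is left out, the gap comes to 4.3 kcal/mol; since the margin is the span's longer side, a step beyond the end nearer the median can still lie inside it.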